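`Cl/[CH:5]=[CH:2]/[CH:1]=[CH2:3].C/[CH:7]=[CH:4]/C#N`

Look at the ring of six reacting atoms before anything else: C3, C1, C2, C5, C4 and C7. Four of them belong to `Cl/[CH:5]=[CH:2]/[CH:1]=[CH2:3]`, two to `C/[CH:7]=[CH:4]/C#N`, and the product is `C[C@H:7]1[CH2:3][CH:1]=[CH:2][C@H:5](Cl)[C@@H:4]1C#N`. Two new bonds close the ring, C3-C7 forms and C5-C4 forms. Inside the four-carbon chain, C3-C1 drops to a single bond, C2-C5 drops to a single bond, and C1-C2 rises to a double bond. In the other molecule C7-C4 drops to a single bond. The chlorine stands on C5, the cyano group on C4, the methyl group on C7, and the saddle point is the endo one.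

How high is the barrier? You have to ask a second question at once: the barrier in which sense? Here is the convention: what follows is electronic energy at ωB97M-V/def2-TZVP on geometries from B3LYP-D3(BJ)/def2-SVP in the gas phase wherever nothing else is named, with each barrier counted from the separated molecules. For the bare climb the calculation finds a barrier in electronic energy above the separated molecules at ωB97M-V/def2-TZVP//B3LYP-D3(BJ)/def2-SVP in the gas phase that comes to 21.6 kcal/mol.

Now change the kind of energy, one step at a time. Zero-point energy is the vibrational energy that a molecule keeps even in its lowest vibrational state. With it included you get a barrier in electronic energy with zero-point energy above the separated molecules at ωB97M-V/def2-TZVP//B3LYP-D3(BJ)/def2-SVP in the gas phase that comes to 23.6 kcal/mol. What about enthalpy? The computed value is a barrier in enthalpy above the separated molecules at ωB97M-V/def2-TZVP//B3LYP-D3(BJ)/def2-SVP in the gas phase that comes to 22.6 kcal/mol. Free energy comes next, and going from electronic energy to free energy (harmonic, 1 atm) at B3LYP-D3(BJ)/def2-SVP in the gas phase raises the barrier, counted from the separated molecules, by 15.2 kcal/mol. At the working level this means a barrier in free energy (harmonic, 1 atm) above the separated molecules at ωB97M-V/def2-TZVP//B3LYP-D3(BJ)/def2-SVP in the gas phase that comes to 36.8 kcal/mol. Treat the low modes differently and you read a barrier in free energy (low modes after Grimme, 1 atm) above the separated molecules at ωB97M-V/def2-TZVP//B3LYP-D3(BJ)/def2-SVP in the gas phase that comes to 37.3 kcal/mol. Keep that treatment, change the standard state, and you have a barrier in free energy (low modes after Grimme, 1 M) above the separated molecules at ωB97M-V/def2-TZVP//B3LYP-D3(BJ)/def2-SVP in the gas phase that comes to 35.4 kcal/mol.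

What do other levels say of the same geometries? Set side by side, with the saddle point and the minima on both sides kept as optimised at B3LYP-D3(BJ)/def2-SVP, the barrier in electronic energy above the separated molecules in the gas phase comes to 15.4 kcal/mol at B3LYP-D3(BJ)/def2-SVP, 20.7 kcal/mol at M06-2X/def2-TZVP, 16.3 kcal/mol at PBE0-D3(BJ)/def2-TZVP, 23.1 kcal/mol at ωB97X-D/def2-TZVP and 21.6 kcal/mol at ωB97M-V/def2-TZVP. Against the level of the geometry itself, in electronic energy in the gas phase, the change from B3LYP-D3(BJ)/def2-SVP to M06-2X/def2-TZVP//B3LYP-D3(BJ)/def2-SVP raises the barrier, counted from the separated molecules, by 5.3 kcal/mol. Likewise, in electronic energy in the gas phase, the change from B3LYP-D3(BJ)/def2-SVP to PBE0-D3(BJ)/def2-TZVP//B3LYP-D3(BJ)/def2-SVP moves the barrier, counted from the separated molecules, by 0.9 kcal/mol, which counts as about the same. For the third one, in electronic energy in the gas phase, the change from B3LYP-D3(BJ)/def2-SVP to ωB97X-D/def2-TZVP//B3LYP-D3(BJ)/def2-SVP raises the barrier, counted from the separated molecules, by 7.7 kcal/mol.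

And a medium around the molecules? In the first model, going from the gas phase to a conductor-like polarizable continuum model of toluene at B3LYP-D3(BJ)/def2-SVP, in electronic energy, moves the barrier, counted from the separated molecules, by 0.0 kcal/mol, which counts as about the same. In the second, going from the gas phase to a conductor-like polarizable continuum model of acetonitrile at B3LYP-D3(BJ)/def2-SVP, in electronic energy, moves the barrier, counted from the separated molecules, by 0.2 kcal/mol, which counts as about the same.

One number is still open, the harmonic one in the other standard state, and for it the calculation gives a barrier in free energy (harmonic, 1 M) above the separated molecules at ωB97M-V/def2-TZVP//B3LYP-D3(BJ)/def2-SVP in the gas phase that comes to 34.9 kcal/mol.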